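What happens to the bonds in each of two reactions, and what does the calculation give for each once the two stand side by side?

Take `C[C:9](C)=[NH:5].C[C:1](=O)[NH2:11]>>C[C:1](=O)[NH:5][C:9](C)(C)[NH2:11]` as the first reaction. C9 is the imine carbon of one molecule, and it carries two methyl groups. N5 is the imine nitrogen, bound to C9 by a double bond and bearing one hydrogen. The other molecule is acetamide: C1 is its carbonyl carbon, with a methyl group and a doubly bound oxygen on it, and N11 is its amide nitrogen, bound to C1 and bearing two hydrogens.

Take `C[CH:4]=O.N[CH:7]=[O:12]>>C[C:4](=O)[O:12][CH2:7]N` as the second reaction. C4 is the carbonyl carbon of acetaldehyde, with a methyl group and a doubly bound oxygen on it, and H4 is the aldehyde hydrogen on C4. The other molecule is formamide: C7 is its carbonyl carbon, with an amino group and a hydrogen of its own on it, and O12 is its carbonyl oxygen, bound to C7 by a double bond. No structure in either reaction is drawn with a formal charge.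

Now the changes, beginning with the imine and the acetamide. C9-N11 forms and N5-C1 forms, C1-N11 breaks, and C9-N5 drops to a single bond. The nitrogen N11 thus leaves the carbonyl carbon C1 and ends on C9, while N5 takes its place on C1. N5 keeps its hydrogen and N11 keeps both of its hydrogens. At the transition state the reacting atoms form a ring of four atoms, running from C9 through N5 and C1 to N11 and back to C9. In the product, C1 still has its methyl group and its oxygen, and it is now the carbonyl carbon of a new amide with N5 as the amide nitrogen. C9 has four single bonds: two to methyl groups, one to N5 and one to N11, which is now an amino group. The imine is gone, and a carbon bearing two nitrogens stands in its place.

Between the acetaldehyde and the formamide, H4-C7 forms and C4-O12 forms, C4-H4 breaks, and C7-O12 drops to a single bond. The hydrogen H4 thus leaves the carbonyl carbon C4 and ends on C7, while O12 takes its place on C4. At the transition state these reacting atoms also form a ring of four atoms, running from C4 through O12 and C7 to H4 and back to C4. In the product, C4 still has its methyl group and its oxygen, and it is now the carbonyl carbon of an ester with O12 as the ester oxygen. C7 has four single bonds: to O12, to the amino group, to its own hydrogen and to the former H4. The aldehyde is gone, and so is the carbonyl group of the formamide; a methylene group now links the ester oxygen to the amino group.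

Side by side, the drawings run on one plan. In each, an atom leaves a carbonyl carbon and ends on the carbon of the partner's double bond, and the atom at the other end of that double bond takes the free place on the carbonyl carbon. They part in much else. The atom that moves is an amide nitrogen in the first reaction and an aldehyde hydrogen in the second reaction. The double bond that opens joins carbon to nitrogen in the first reaction and carbon to oxygen in the second reaction. The first reaction ends in an amide with a carbon bearing two nitrogens, the second reaction in an ester with a carbon bearing one oxygen and one nitrogen.

On the bonds to hydrogen in the two drawings, one or more of the bonds that form or break in the second reaction end at a hydrogen atom, in the first reaction none does; both start from two molecules and end as one; the two are paired because their electronic barriers lie within 5.0 kcal/mol, their heavy atoms within three, they share no molecule and are not of one class.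

The level is ωB97M-V/def2-TZVP on geometries from B3LYP-D3(BJ)/def2-SVP in the gas phase throughout; each barrier is counted from the separated molecules. Zero-point and thermal terms come from a frequency calculation at B3LYP-D3(BJ)/def2-SVP, at 298.15 K.

The barrier of the first reaction, kind by kind, in kcal/mol: 45.8 (electronic energy), 47.4 (with zero-point energy), 46.1 (enthalpy), 61.6 (free energy, harmonic, 1 atm), 59.3 (free energy, low modes after Grimme, 1 M). The barrier of the second reaction, kind by kind, in kcal/mol: 50.7 (electronic energy), 50.9 (with zero-point energy), 49.8 (enthalpy), 63.0 (free energy, harmonic, 1 atm), 61.2 (free energy, low modes after Grimme, 1 M).

At 298.15 K a move of the standard state from 1 atm to 1 M takes 1.9 kcal/mol (RT ln 24.46) off both free-energy barriers: two molecules become one saddle point in each reaction. What is left of the last step once the standard state is set aside, about -0.5 in the first reaction and about +0.1 kcal/mol in the second, is the low modes' treatment after Grimme.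

In electronic energy the second reaction's barrier is the higher by 4.9 kcal/mol, in free energy (low modes after Grimme, 1 M) by 1.9 kcal/mol: the gap has shrunk by 3.0 kcal/mol. Zero-point energy changes the first reaction's barrier less the second's by +1.4, the step to enthalpy by -0.2, the step to free energy by +2.3 and the last step by -0.5 kcal/mol; a plus raises the first reaction's barrier against the second's. The largest of the four parts is that of the step to free energy; in 42 of every 100 pairs of this kind (a hydrogen at the changing bonds in one reaction alone; both from two molecules to one) chosen as this one is, computed alike, in which one step leads at all, the same step leads. From enthalpy to free energy (harmonic, 1 atm) the first reaction's barrier shifts by +15.5 and the second reaction's by +13.2 kcal/mol; 2.3 kcal/mol lies between the two steps, and the higher one is the first reaction's. The first reaction: translation +10.7, rotation +6.0, vibrations -1.2 kcal/mol: together the step of +15.5 kcal/mol from enthalpy to free energy (harmonic, 1 atm). Of the second reaction's step of +13.2 kcal/mol from enthalpy to free energy (harmonic, 1 atm), translation gives +10.5, rotation +4.8, the vibrations -2.1 kcal/mol. 1.4 kcal/mol from the motion of whole molecules (translation and rotation) and, the same way, 0.9 kcal/mol from the vibrations make up the gap between the two steps; in 82 of 100 pairs of this kind in which this step leads the larger of the two differences comes from the motion of whole molecules. As in 67 of 100 pairs of this kind, the reaction with a hydrogen among the atoms whose bonds form or break has the lower zero-point step; this share is counted over all pairs of the kind, and asks only which zero-point step is the lower.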